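`COC1[CH2:9][N:2](C)[CH2:6]1`

H9-H6 is the bond to be made, and C9-H9 and C6-H6 are the bonds to be broken, in the reaction `COC1[CH2:9][N:2](C)[CH2:6]1>>COC1[CH-:9][N+:2](C)=[CH:6]1.[H][H]`. In this step, as in every member of its class, a hydrogen-hydrogen bond forms, two carbon-hydrogen bonds break and a carbon-nitrogen single bond becomes a double bond; the members are steps that start from one molecule, all from two public data sets and recomputed here. Of a structure only the changing bonds, and which of them have an atom in common, decide on membership; 7 non-hydrogen atoms is the largest member's size.

What is the starting molecule? It is a single saturated four-membered ring of three carbons and one nitrogen. The nitrogen carries a methyl group, and the ring carbon that is not bonded to the nitrogen carries a methoxy group.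

Which atoms react? C9 and C6 are the two ring carbons bonded to N2, one on each side of it, and each of them is also bonded to the carbon with the methoxy group. Each is a methylene carbon with two hydrogens: H9 is one of the pair on C9, and H6 is one of the pair on C6.

What is the second product? It is a hydrogen molecule, made of H9 and H6 bonded only to each other.

What is new in the main product? N2-C6 rises to a double bond, and N2 now bears a formal positive charge. C9 now bears one hydrogen and a formal negative charge, and C6 bears one hydrogen.

The two barriers are taken from the minimum at the reactant end of the path; one level serves throughout, B3LYP-D3(BJ)/def2-SVP in the gas phase, for geometries and harmonic frequencies too; in this class one molecule passes through the saddle point. At absolute zero the vibrations still hold energy, the zero-point energy; its change up to the saddle point corrects the electronic barrier. This step's barrier: 77.7 kcal/mol in electronic energy, 71.5 kcal/mol with zero-point energy; the correction is -6.2 kcal/mol. Four in five of 40 counted steps of the class show a correction from -6.4 kcal/mol to -5.3 kcal/mol, median -6.0 kcal/mol; this step's correction lies inside that range. An estimate for a further step of the class: its electronic barrier with 6.0 kcal/mol taken off, give or take 0.7 kcal/mol; at least four counted steps in five bear that out. Here: 71.7 kcal/mol with the median correction, 71.5 kcal/mol by the calculation: 0.2 kcal/mol apart, inside the margin.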